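The one change sits on the aryl ring: a trifluoromethyl group in one member, a 4-bromophenyl group in the other. The rest of the two molecules is identical. The trifluoromethyl member reacts as drawn here, `CS[C:2](=[S:1])[O:4][c:5]1ccccc1C(F)(F)F>>CS[C:2]([S:1][c:5]1ccccc1C(F)(F)F)=[O:4]`, and the 4-bromophenyl member starts from `CSC(=S)Oc1ccccc1-c1ccc(Br)cc1`.

In both, the aryl carbon C5 moves from oxygen to sulfur: C5-S1 forms and C5-O4 breaks. Meanwhile C2-S1 drops to a single bond and O4-C2 rises to a double bond. The changed group stands on the ring carbon next to C5. It therefore sits beside a reacting atom, and on none of the atoms that gain or lose a bond.

What does this change do to the barrier? What follows is electronic energy at ωB97M-V/def2-TZVP on geometries from B3LYP-D3(BJ)/def2-SVP in the gas phase, with each barrier counted from the reactant at its lowest located minimum, wherever nothing else is named. In the calculation, from the 4-bromophenyl member to the trifluoromethyl member the barrier in electronic energy above the reactant at its lowest located minimum at ωB97M-V/def2-TZVP//B3LYP-D3(BJ)/def2-SVP in the gas phase goes down by 1.6 kcal/mol, from 42.5 kcal/mol to 40.9 kcal/mol.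

What do the two transition states look like at the aryl carbon? Start with the bond that forms, from C5 to the sulfur S1. How long is it in each member? C5-S1 at the transition state of the 4-bromophenyl member, 2.32 Å, is longer than that bond at the transition state of the trifluoromethyl member, 2.28 Å.

And the bond that breaks, from C5 to the oxygen O4? C5-O4 at the transition state of the 4-bromophenyl member, 1.88 Å, is longer than that bond at the transition state of the trifluoromethyl member, 1.84 Å.

How far has each of these two bonds come? The bond orders are of Wiberg's kind, in the IAO basis, at B3LYP-D3(BJ)/def2-SVP. For one member the answer is direct: at the transition state of the trifluoromethyl member, C5-S1 and C5-O4 are about equally far along. Set side by side, the two members are about the same in the share of its change in bond order that C5-S1 has made and the share of its change in bond order that C5-O4 has made, all at the transition state. As for the place of the saddle point on the path, the transition state is central in both members.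

Where does the step end? Both products carry the aryl ring on sulfur and a carbonyl at C2. For these two products, the reaction energy in electronic energy between the reactant and the product, each at its lowest located minimum at ωB97M-V/def2-TZVP//B3LYP-D3(BJ)/def2-SVP in the gas phase for the 4-bromophenyl member, -13.8 kcal/mol, and that for the trifluoromethyl member, -13.4 kcal/mol, are about the same.

What do the two barriers look like at the level of the geometries? The barrier in electronic energy above the reactant at its lowest located minimum at B3LYP-D3(BJ)/def2-SVP in the gas phase for the 4-bromophenyl member, 40.8 kcal/mol, and that for the trifluoromethyl member, 40.2 kcal/mol, are about the same.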